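For the step `C[Si](C)(C)C[C:1](C)=[O+:5][BH3-:3]>>C[Si](C)(C)C[C@@H:1](C)[O:5][BH2:3]`, what happens along the path from the reactant end to the product end, and how high is the barrier?

H3-C1 has to form and B3-H3 has to break. As drawn, from left to right, this step is a hydride shift from boron to carbon in the Lewis adduct of a borane and a carbonyl compound.

On the left, C1 carries a methyl group and a methylene group that leads to a trimethylsilyl group, and it is joined to O5 by a double bond. O5 bears a formal positive charge and is bonded to B3, which bears a formal negative charge and holds H3 and two other hydrogens. On the right, the former H3 stands on C1 and C1-O5 drops to a single bond. O5 stays bonded to B3, now a neutral boron with two hydrogens, and both formal charges are gone from the drawing. B3-O5 is drawn as a single bond on both sides. C1 is a stereocentre as drawn on the right, with four different groups: the methyl group, the silicon-bearing methylene group, the former H3 and O5. The trimethylsilyl group and its methylene group take part in none of the drawn bond changes, and neither structure contains a ring.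

Two things remain open from the drawing: where the transition state lies and how high it stands. For all that comes now, barriers are counted from the minimum at the reactant end of the path; unless something else is named they are given in electronic energy, in the gas phase, at B3LYP-D3(BJ)/def2-SVP. The charges are IAO charges and the bond orders are of Wiberg's kind, in the IAO basis.

Where does the transition state lie? The transition state comes at 8% of the stretch of the path in which the bonds change. How far have the bond changes come there? Judged by how far the bond changes have come at the transition state, 10% on average (under 40% early, over 60% late), the transition state is early; the per cent of the stretch says where it lies on the way, which is another measure.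

The bonds to look at are B3-H3 and H3-C1. 8% into the stretch of the path in which the bonds change, the electronic energy at B3LYP-D3(BJ)/def2-SVP in the gas phase stands at 17.1 kcal/mol above the minimum at the reactant end of the path; H3-C1 is 2.00 Å long (bond order 0.08), B3-H3 is 1.25 Å long (0.84).

How high is the barrier? The calculation gives a 17.1 kcal/mol barrier in electronic energy above the minimum at the reactant end of the path at B3LYP-D3(BJ)/def2-SVP in the gas phase. Next to it stands a 15.3 kcal/mol barrier in electronic energy above the minimum at the reactant end of the path at ωB97M-V/def2-TZVP//B3LYP-D3(BJ)/def2-SVP in the gas phase.

Along the path the bonds change in one stage.

What do B3-H3 and H3-C1 look like at a place beyond the transition state? 75% into the stretch of the path in which the bonds change, the electronic energy at B3LYP-D3(BJ)/def2-SVP in the gas phase stands at 1.7 kcal/mol below the minimum at the reactant end of the path; H3-C1 is 1.14 Å long (bond order 0.79), B3-H3 is 1.77 Å long (0.11).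

At 75% of that stretch the path is not yet at its end: the energy there lies 24.3 kcal/mol above the minimum at the product end of the path. The step has a reaction energy in electronic energy between the minima at the two ends of the path at B3LYP-D3(BJ)/def2-SVP in the gas phase that comes to -26.0 kcal/mol.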